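The forecaster could see the drawn structures and the list of changing bonds, and it could see no number of the calculation. The reaction as drawn is `[H]/N=[C:4](\[NH2:1])[C:9](N)(N)/[C:6](N)=N/[H]>>N=[C:4]=[C:9](N)N.N=[C:6](N)[NH2:1]`.

What do the structures show? C9 carries two amino groups and is joined to C4 and C6. C4 carries an imino group and the amino nitrogen N1, and C6 carries an imino group and an amino group. In the products N1 stands on C6, and C6 has parted from C9. C6-N1 forms, while C9-C6 and C4-N1 break, and C9-C4 rises to a double bond. The reacting atoms N1, C4, C9 and C6 form a ring of four atoms at the transition state.

What would such a shift cost? The forecaster reasoned that a four-centre shift should be costly. It expected poor overlap with N1 bridging two carbons at once. It also expected C9-C6 to stretch a long way before the new bond gave much back. The two amino groups on C9 should soften this by feeding electron density into C9. C6 should accept the incoming nitrogen readily. The forecaster concluded that the barrier would lie above simple proton shifts and below a bare four-centre shift.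

What should the transition state look like? The forecaster pictured both bonds to N1 as long. The breaking C4-N1 bond was expected to be slightly shorter than the forming C6-N1 bond. Cumulene formation should assist the break at C4, and N1 should approach C6 from a distance. With making and breaking in balance the transition state should be central.

How high is the climb? Unless something else is named, an energy here is an electronic energy at ωB97M-V/def2-TZVP on geometries from B3LYP-D3(BJ)/def2-SVP in the gas phase, and a barrier is counted from the minimum at the reactant end of the path. For this step the calculation gives an 84.2 kcal/mol barrier in electronic energy above the minimum at the reactant end of the path at ωB97M-V/def2-TZVP//B3LYP-D3(BJ)/def2-SVP in the gas phase. The blind forecast of 48.0 kcal/mol for the barrier in electronic energy above the minimum at the reactant end of the path at ωB97M-V/def2-TZVP//B3LYP-D3(BJ)/def2-SVP in the gas phase came out 36.2 kcal/mol too low.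

What separates the two ends of the path? The step carries a 34.3 kcal/mol reaction energy in electronic energy between the minima at the two ends of the path at ωB97M-V/def2-TZVP//B3LYP-D3(BJ)/def2-SVP in the gas phase.

How long is the new bond to N1? The optimised structure has C6-N1 at 1.69 Å at the transition state. The forecast of 2.00 Å for C6-N1 came out 0.31 Å too long.

And the old bond to N1? The calculation has it start with C4-N1 at 1.36 Å at the reactant end of the path and reach C4-N1 at 1.49 Å at the transition state. The forecast of 1.90 Å for C4-N1 came out 0.41 Å too long.

What happens between the two carbons that part? The computed path runs from C9-C6 at 1.56 Å at the reactant end of the path to C9-C6 at 2.13 Å at the transition state.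

What do the bond orders say? Bond orders are Wiberg bond orders in the IAO basis and charges are IAO charges, at B3LYP-D3(BJ)/def2-SVP. The optimised structure carries C6-N1 with a bond order of 0.61 at the transition state, C9-C6 with a bond order of 0.34 and C4-N1 with a bond order of 0.89. Beside them stands C9-C4 with a bond order of 1.12.

What of the atom in transit? The calculation assigns N1 with a charge of -0.48 e at the reactant end of the path and N1 with a charge of -0.32 e at the transition state.

How far has each bond come, then? C6-N1 has covered 55% of the way to its product bond order, and C9-C6 has covered 62% of the way to its product bond order. For the bond that N1 leaves, C4-N1 has covered 28% of the way to its product bond order. The three forming and breaking bonds have made 48% of their change in bond order on average. The blind forecast that the transition state would be central holds: the transition state is central.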